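`C[c:10]1[n:8][n:2][cH:11][n:5][n:7]1.C[C:9](C)=[CH2:6]`

The step as drawn puts a methyl group on ring carbon C10 and a hydrogen on ring carbon C11 of the azine, and two methyl groups on alkene carbon C9, next to the methylene end C6: `C[c:10]1[n:8][n:2][cH:11][n:5][n:7]1.C[C:9](C)=[CH2:6]>>C[C@:10]12[N:8]=[N:2][C@H:11]([N:5]=[N:7]1)[C:9](C)(C)[CH2:6]2`. As drawn, from left to right, this step is a Diels-Alder reaction of an azine with an alkene or allene.

The azine `C[c:10]1[n:8][n:2][cH:11][n:5][n:7]1` is a methyl-substituted tetrazine, a six-membered ring of two carbons and four nitrogens. C10 and C11 stand opposite each other in that ring, with the nitrogen pair N8 and N2 on one side and the nitrogen pair N7 and N5 on the other. Its partner `[CH2:6]=[C:9](C)C` is isobutene, whose double bond is C6-C9. The product `CC1(C)C[C@]2(C)N=N[C@H]1N=N2` is a single molecule, a bicyclic cage that holds every atom of both partners.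

Two bonds are new on the product side. C10-C6 joins the methyl-bearing ring carbon to the methylene end, and C11-C9 joins the hydrogen-bearing ring carbon to the alkene carbon with two methyl groups. C10 and C11 are now the bridgeheads of the cage, and each of its three bridges holds two atoms: N8 and N2, N7 and N5, C6 and C9. No link between two atoms is gone, and nothing leaves. C6-C9 drops to a single bond. C10-N7, C10-N8, N5-C11 and N2-C11 each drop to a single bond. N7-N5 and N8-N2 each rise to a double bond.

The geometries, the harmonic frequencies and the energies all come from one level, B3LYP-D3(BJ)/def2-SVP in the gas phase; the class is one in which two molecules become one; the two reaction energies told here are taken between the separate, relaxed molecules of the two sides, as the product side's energy less the reactant side's. A correction of +4.7 kcal/mol leads from this step's reaction energy of -21.1 kcal/mol in electronic energy to -16.4 kcal/mol with zero-point energy. Zero-point energy is what vibrations hold even at absolute zero; two molecules end as one, so free motion has turned into further vibrations, and the product side holds more zero-point energy. Across all classes, over 22,029 computed steps in which two molecules become one (none larger than 28 non-hydrogen atoms), +4.5 kcal/mol is the median correction, and from +3.4 kcal/mol to +5.6 kcal/mol lie four in five; without a class to go by, the estimate is the electronic reaction energy plus 4.5 kcal/mol, give or take 1.1 kcal/mol. That margin comes from the classes counted, most of them cycloadditions, and holds less often outside them. The 586 steps counted for this class have their median correction at +4.1 kcal/mol, and four in five of the corrections lie between +3.6 kcal/mol and +4.6 kcal/mol; the step told here stands over that range. On a further step of the class the estimate of the reaction energy with zero-point energy is its electronic reaction energy plus 4.1 kcal/mol, give or take 0.5 kcal/mol, that range's farthest reach from its median; a margin here is on the correction alone, not on the reaction energy's own accuracy. Here the rule by the count of molecules yields -16.6 kcal/mol and the calculation -16.4 kcal/mol: a gap of 0.2 kcal/mol, inside that rule's margin of 1.1 kcal/mol. The class's rule on this step: -21.1 kcal/mol plus 4.1 kcal/mol gives -17.0 kcal/mol, 0.6 kcal/mol from the computed -16.4 kcal/mol, outside the class's margin of 0.5 kcal/mol; here the coarser rule comes nearer.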